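`Oc1ccc([C:8]([CH2:4][CH2:2][CH:9]=[CH2:6])=[CH2:3])cc1`

One substituent stands on the reacting atoms: a phenol ring, attached to C8 through the ring carbon opposite the hydroxyl group. The reaction as drawn is `Oc1ccc([C:8]([CH2:4][CH2:2][CH:9]=[CH2:6])=[CH2:3])cc1>>Oc1ccc([C:8](=[CH2:4])[CH2:3][CH2:6][CH:9]=[CH2:2])cc1`. Read the reactant along its chain. C8 carries the aryl ring and a double bond to the terminal methylene C3. Its third neighbour is C4, a methylene, which is joined to a second methylene, C2. C2 is joined to C9, a carbon with one hydrogen, and C9 is double-bonded to C6, another terminal methylene. So the chain runs C3, C8, C4, C2, C9, C6, with a double bond at each end and two saturated carbons in the middle. That is the layout of a Cope rearrangement.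

Now follow the arrow. A new bond joins the two terminal methylenes: C6-C3 forms. The bond between the two saturated carbons goes: C2-C4 breaks. The double bonds shift along the chain in the same step. In the product C8 carries the aryl ring as before, but its double bond goes to C4, and C3 has become a saturated carbon of the chain. With the labels taken away, the product is the same compound as the reactant: the molecule turns into itself, with C3 and C4 trading roles at C8, and C2 and C6 trading roles at the end of the chain.

In the calculation the saddle point of this step is a chair: there the six reacting atoms form a ring. How high is the barrier over that chair?

No structure was relaxed in a solvent: each number there rests on single points at the gas-phase geometries and is set against the gas phase; energies are electronic, at B3LYP-D3(BJ)/def2-SVP, the barrier counted from the minimum at the reactant end of the path; 0.5 kcal/mol or less counts as about the same. For this rearrangement the calculation finds a barrier of 30.3 kcal/mol in the gas phase. In the conductor-like model acetonitrile leaves the barrier unchanged to the tenth of a kcal/mol and toluene leaves it unchanged to the tenth of a kcal/mol: both count as about the same as in the gas phase. In SMD acetonitrile lowers the barrier by 1.2 kcal/mol and toluene lowers it by 1.3 kcal/mol. Between the conductor-like model and SMD the barrier differs most for toluene: by 1.3 kcal/mol, SMD's being the lower. The charges are IAO charges. The labelled atoms are the six chain carbons C3, C8, C4, C2, C9 and C6 as drawn: C6-C3 forms, C2-C4 breaks, C9-C2 rises to a double bond, C4-C8 rises to a double bond, C6-C9 drops to a single bond and C8-C3 drops to a single bond. Signs aside, the labelled atoms bear about as much charge at the transition state as at the reactant end of the path. Of every 100 steps computed alike whose labelled atoms bear about as much charge, signs aside, at the transition state, acetonitrile in the conductor-like model lowers the barrier in 51, leaves it about the same in 33 and raises it in 16: this step is one of the 33 with about the same barrier; in SMD acetonitrile lowers this step's barrier.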